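Which bonds change in this step between two silicon-bearing alkenes, and how high is its barrier? The reactant `Clc1cccc(/[CH:9]=[CH:6]\[CH2:3][SiH3:5])c1` carries a silyl group, Si5, on the methylene carbon C3, and C3 stands next to the double bond between C6 and C9. C9 bears one hydrogen and a benzene ring with a chlorine atom in the meta position; C6 bears one hydrogen and C3. As drawn, C3 and the benzene ring stand on the same side of that double bond. The product is `Clc1cccc([C@@H:9]([SiH3:5])[CH:6]=[CH2:3])c1`. As drawn, from left to right, this step is a 1,3-silyl shift of an allylsilane.

The silicon atom keeps its three hydrogens in both structures, and the benzene ring with its chlorine is the same on both sides. The carbon chain of C3, C6 and C9 also stays in one piece, so the changes lie in the bonds to silicon and in the bonds along this chain. Si5-C9 forms and Si5-C3 breaks, in the same step. C3-C6 rises to a double bond, and C6-C9 drops to a single bond. What is new in the product is a terminal vinyl group on C9, made up of C6 and C3. C3 now bears two hydrogens and its double bond to C6, with no silicon attached. C9 now bears silicon, hydrogen, the benzene ring and C6, four different groups, which makes it a stereocentre, drawn as a single configuration.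

Gas phase, electronic energies, barriers from the reactant at its lowest located minimum; the geometries come from B3LYP-D3(BJ)/def2-SVP. The barrier of this step: 48.6 kcal/mol at B3LYP-D3(BJ)/def2-SVP; 47.1 kcal/mol at B3LYP-D3(BJ)/def2-TZVP; the move, -1.5 kcal/mol. Among the 138 steps of its class computed alike the median move is -1.3 kcal/mol; between -1.6 kcal/mol and -0.9 kcal/mol lie eight of ten: this step lies inside that span. What to allow for on a next step of this class computed alike: 0.4 kcal/mol around the barrier at B3LYP-D3(BJ)/def2-SVP with the class's median added, as in eight of ten or more of these steps. For this step too the sum came within the allowance: 47.3 kcal/mol, 0.2 kcal/mol from its barrier at B3LYP-D3(BJ)/def2-TZVP; with nothing added the two barriers lie 1.5 kcal/mol apart; this step is one of the 138 steps counted.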